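`C=CC[N:3]=[N+:8]=[N-:9].COC(=O)[C:1]#[C:5]C(F)(F)F`

The ring of atoms in which the bonds change holds five members, N3, N8 and N9 from the azide and C1 and C5 from the alkyne, in the reaction `C=CC[N:3]=[N+:8]=[N-:9].COC(=O)[C:1]#[C:5]C(F)(F)F>>C=CC[n:3]1[n:8][n:9][c:1](C(=O)OC)[c:5]1C(F)(F)F`. The step drawn here, read from left to right, is a 1,3-dipolar cycloaddition of an azide to an alkyne.

Read the two partners atom by atom. N3 carries the allyl group. N8, the middle nitrogen of the chain, bears the formal positive charge, and N9, at the open end of the chain, bears the formal negative charge. In the alkyne, C1 carries the ester group and C5 the trifluoromethyl group, and these two carbons share a triple bond. The drawing pairs the ends of the partners in one way: N3 goes to C5, and N9 goes to C1. Two bonds form, N3-C5 and N9-C1. N8 gains no new partner in the drawing and stands between N3 and N9 on both sides, as the middle atom of the chain and then as a ring atom. In the product the allyl group stays on N3, with the trifluoromethyl group on the neighbouring C5, while the ester group on C1 lies next to N9. The drawn product has a five-membered ring of three nitrogens and two carbons, and C5-C1 is one of its ring bonds. The carbon-carbon double bond of the allyl group is drawn alike on both sides.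

To follow the path, two conventions are needed. Here the level is B3LYP-D3(BJ)/def2-SVP in the gas phase, energies are told in electronic energy and a barrier is measured from the complex of the two partners, save where something else is named. Likewise, by bond order is meant the Wiberg bond order in the IAO basis. The path has a single stage.

Where do N3 and C5, and N9 and C1, stand near the start of the stretch in which the bonds change, and at what energy? 2% into the stretch of the path in which the bonds change, the electronic energy at B3LYP-D3(BJ)/def2-SVP in the gas phase stands at 8.5 kcal/mol above the complex of the two partners; N3-C5 is 2.39 Å long (bond order 0.10), N9-C1 is 2.68 Å long (0.05).

Where does the transition state lie? The transition state lies at 35% of the stretch of the path in which the bonds change.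

How high does that point stand? The calculation gives a 14.0 kcal/mol barrier in electronic energy above the complex of the two partners at B3LYP-D3(BJ)/def2-SVP in the gas phase. Beside it stands a 16.3 kcal/mol barrier in electronic energy above the complex of the two partners at ωB97M-V/def2-TZVP//B3LYP-D3(BJ)/def2-SVP in the gas phase.

How far have the bond changes come there? Judged by how far the bond changes have come at the transition state, 22% on average (under 40% early, over 60% late), the transition state is early; the per cent of the stretch says where it lies on the way, which is another measure.

Past the transition state, the pairs to look at remain N3 with C5 and N9 with C1: 51% into the stretch of the path in which the bonds change, the electronic energy at B3LYP-D3(BJ)/def2-SVP in the gas phase stands at 9.6 kcal/mol above the complex of the two partners; N3-C5 is 1.88 Å long (bond order 0.57), N9-C1 is 2.09 Å long (0.48).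

The point at 51% of that stretch is not the path's end: its energy stands 82.0 kcal/mol above the minimum at the product end of the path. The step has a reaction energy that comes to -72.4 kcal/mol in electronic energy between the minima at the two ends of the path at B3LYP-D3(BJ)/def2-SVP in the gas phase.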